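At the reactant end of the path, before any bond has started to change, there are two molecules, `c1ccc([N+:9](=[CH2:5])[O-:6])cc1` and `COC[C:7]#[N:2]`. The step as a whole runs `c1ccc([N+:9](=[CH2:5])[O-:6])cc1.COC[C:7]#[N:2]>>COC[C:7]1=[N:2][CH2:5][N:9](c2ccccc2)[O:6]1`. As drawn, from left to right, this step is a 1,3-dipolar cycloaddition of a nitrone to a nitrile.

Start with the nitrone. Three of its atoms react as a chain: C5, N9 and O6. C5 is a methylene carbon, carrying two hydrogens and joined to N9 by a double bond. N9 carries the formal plus charge, and beside C5 and O6 it also holds a phenyl ring. O6 carries the formal minus charge, and its one bond goes to N9. The nitrile brings two reacting atoms, N2 and C7, joined by a triple bond. N2 stands at the end of the molecule and has no other group on it. C7 carries a methoxymethyl group: a methylene carbon bound directly to C7, then an ether oxygen, then a methyl group. Neither that group nor the phenyl ring changes any of its bonds in this step.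

Now follow the atoms to the product. C5-N2 forms, and this new bond joins the methylene carbon of the nitrone to the nitrogen of the nitrile. O6-C7 forms, and this new bond joins the oxygen of the nitrone to the carbon of the nitrile. C5-N9 drops to a single bond. N2-C7 goes from a triple bond to a double bond. N9-O6 is drawn as a single bond on both sides. As drawn, no bond breaks and no hydrogen moves, and the two formal charges of the nitrone are gone in the product.

Walking round the product, the ring reads O6, C7, N2, C5, N9 and back to O6, a five-membered ring. In that ring C7 keeps the methoxymethyl group and N9 keeps the phenyl ring. C5 keeps its two hydrogens and now stands between two nitrogens. At the saddle point the reacting atoms form a ring of five atoms: C5, N2, C7, O6 and N9.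

At B3LYP-D3(BJ)/def2-SVP in the gas phase: electronic energies, counted from the complex of the two partners; a bond's progress is the share made of its change in Wiberg bond order between the path's two ends. The barrier comes to 13.4 kcal/mol, the reaction energy to -22.0 kcal/mol. At the saddle point C5-N2 measures 2.03 Å (bond order 0.40) and O6-C7 measures 1.93 Å (bond order 0.39). 38%: so far, on the mean, the two forming bonds have come at the saddle point; over 57 steps of the class, computed alike, the median is 40%, and the middle eight tenths run from 36% to 42%: this step lies inside that span. Up to a reaction energy of -16.6 kcal/mol, their median, these steps make up the more downhill half, with saddle points at a median of 39%; the other half at 41%: in this class the bonds have come less far at the saddle points of the more downhill steps; this step is of the more downhill half. From class to class: of the 154 classes computed alike, the third whose median reaction energies are the most downhill (-108.0 kcal/mol to -35.0 kcal/mol) has its classes' saddle points at a median of 26%, the middle third 39%, the third at the uphill end (-10.0 kcal/mol to +38.3 kcal/mol) 51%; this step's class, at -16.6 kcal/mol, is of the middle third; for related steps textbooks know this direction, the more downhill the earlier the saddle point, as the Hammond postulate. In this step's class the bonds have come within 4 points of the class's median in eight of ten or more of the steps: so much to allow for on a next step of the class; less far the more downhill that next step is.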